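How does this sultine come apart, and how high is the climb?

Let us begin at the reactant end of the path, with every bond as drawn on the left of the reaction: `O=C(C(F)(F)F)[C@@H:2]1[CH:1]=[CH:8][CH2:9][O:3][S@:7]1=O>>O=C(C(F)(F)F)/[CH:2]=[CH:1]\[CH:8]=[CH2:9].O=[S:7]=[O:3]`. Read that left side atom by atom. The ring holds six atoms: S7, C2, C1, C8, C9 and O3, in that order round the ring. S7 is bonded to C2 on one side and to O3 on the other, and it also carries an oxygen outside the ring. C2 bears a carbonyl group, and the carbon of that group bears the trifluoromethyl group. C1 and C8 share the ring's one carbon-carbon double bond, and C9 is a methylene end bonded to O3.

The step drawn here, read from left to right, is a retro-hetero-Diels-Alder loss of sulfur dioxide from a sultine to a diene.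

Two bonds break as drawn: C2-S7 and C9-O3. S7 leaves with O3 and its other oxygen as `O=[S:7]=[O:3]`. The four carbons C2, C1, C8 and C9 stay linked in a chain, `[CH2:9]=[CH:8]/[CH:1]=[CH:2]\C(=O)C(F)(F)F`, with the carbonyl group still on C2. In that chain C1-C8 drops to a single bond, and C2-C1 and C8-C9 rise to double bonds. O3-S7 rises to a double bond as well.

From here on, energies are given in electronic energy at B3LYP-D3(BJ)/def2-SVP in the gas phase, unless something else is named, and a barrier is counted from the minimum at the reactant end of the path. Likewise, by bond order is meant the Wiberg bond order in the IAO basis, by charge the IAO charge.

Now watch the two breaking bonds, C2-S7 and C9-O3, on the path: 24% into the stretch of the path in which the bonds change, the electronic energy at B3LYP-D3(BJ)/def2-SVP in the gas phase stands at 6.5 kcal/mol above the minimum at the reactant end of the path; C2-S7 is 2.26 Å long (bond order 0.51), C9-O3 is 1.48 Å long (0.86).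

Where does the transition state lie? The transition state comes at 55% of the stretch of the path in which the bonds change.

How high is that point? The calculation finds a 16.3 kcal/mol barrier in electronic energy above the minimum at the reactant end of the path at B3LYP-D3(BJ)/def2-SVP in the gas phase, and the second figure beside it is a 23.2 kcal/mol barrier in electronic energy above the minimum at the reactant end of the path at ωB97M-V/def2-TZVP//B3LYP-D3(BJ)/def2-SVP in the gas phase.

What do C2-S7 and C9-O3 look like there? 55% into the stretch of the path in which the bonds change, the electronic energy at B3LYP-D3(BJ)/def2-SVP in the gas phase stands at 16.3 kcal/mol above the minimum at the reactant end of the path; C2-S7 is 2.52 Å long (bond order 0.26), C9-O3 is 1.90 Å long (0.44).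

Is this transition state early, central or late? Judged by how far the bond changes have come at the transition state, 59% on average (under 40% early, over 60% late), the transition state is central; the per cent of the stretch says where it lies on the way, which is another measure.

The reacting atoms in it form a ring of six atoms, and its shape is endo. The path runs in one stage.

Then look again at C2-S7 and C9-O3: 98% into the stretch of the path in which the bonds change, the electronic energy at B3LYP-D3(BJ)/def2-SVP in the gas phase stands at 8.6 kcal/mol above the minimum at the reactant end of the path; C2-S7 is 2.85 Å long (bond order 0.06), C9-O3 is 2.56 Å long (0.06).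

At 98% of that stretch the path is not yet at its end: the energy there lies 3.2 kcal/mol above the minimum at the product end of the path. The calculation gives a reaction energy of 5.4 kcal/mol in electronic energy between the minima at the two ends of the path at B3LYP-D3(BJ)/def2-SVP in the gas phase.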